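The forecaster reasoned from polarity on seeing `CC(C)/[CH:8]=[S+:4]/[O-:6].COC[C:7](C)=[CH2:2]>>COC[C@:7]1(C)[O:6][S:4][C@@H:8](C(C)C)[CH2:2]1`. As drawn, from left to right, this step is a 1,3-dipolar cycloaddition of a sulfine (a thiocarbonyl oxide) to an alkene. Partner A is `CC(C)/[CH:8]=[S+:4]/[O-:6]`, which bears S4, O6 and C8, and partner B is `[CH2:2]=[C:7](C)COC`, which bears C2 and C7. The alkene carbon C7 bears a methyl and a methoxymethyl group, and C2 is the unsubstituted methylene end of the alkene. C8 bears the isopropyl group and is joined to S4, which is joined to O6. Two bonds form, C8-C2 and O6-C7, so a ring of five atoms closes through S4.

The forecaster reasoned that C7 would carry partial positive charge best and that C2 would be the nucleophilic terminus. It reasoned that C8 should be the electrophilic end of the dipole and O6 the nucleophilic end. The forecaster concluded that the carbon-carbon bond should be noticeably shorter than the carbon-oxygen bond at the transition state. The forecaster judged the step strongly exergonic because two new single bonds would come from one double bond and a dipole. It concluded that the transition state should lie early and that both partial bonds should be long. The forecaster expected a low intrinsic enthalpic barrier for a reactive sulfine and an electron-rich alkene. It reasoned that uniting two molecules would add a large entropic penalty on top of that.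

In the calculation, the path has a single stage. How long are the new bonds on the way to the ring? The finished ring has C8-C2 measuring 1.53 Å at the product end of the path, and the saddle point has C8-C2 measuring 2.11 Å at the transition state. The forecast of 2.20 Å for C8-C2 is 0.09 Å longer than the calculated value and counts as a hit. The same ring shows O6-C7 measuring 1.45 Å at the product end of the path, while the saddle point shows O6-C7 measuring 2.35 Å at the transition state. The forecast of 2.45 Å for O6-C7 is 0.10 Å longer than the calculated value and counts as a hit.

Bond orders give a second view of the same geometry. The bond orders are of Wiberg's kind, in the IAO basis and the charges are IAO charges, at B3LYP-D3(BJ)/def2-SVP. The saddle point carries C8-C2 with a bond order of 0.44 at the transition state and O6-C7 with a bond order of 0.24. Among the bonds present in the reactants, the optimised structure has C8-S4 with a bond order of 1.28, C2-C7 with a bond order of 1.49 and S4-O6 with a bond order of 1.14. How far have the new bonds come? Here C8-C2 has made 44% of its change in bond order, and O6-C7 has made 26% of its change in bond order. C8-C2 is further along than O6-C7 at the transition state. The two forming bonds have made 35% of their change in bond order on average at the transition state, with a synchronicity of 0.74 at the transition state. The blind forecast that the transition state would be early holds: this is an early transition state.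

What passes between the partners on the way there? Partner B has given up 0.13 e of charge at the transition state, and partner A has taken up 0.13 e of charge at the transition state.

Energies now enter, and what follows is free energy (low modes after Grimme, 1 atm) at ωB97M-V/def2-TZVP on geometries from B3LYP-D3(BJ)/def2-SVP in the gas phase wherever nothing else is named, with each barrier counted from the separated molecules. What do the frontier orbitals offer? Partner A brings the HOMO of partner A at -6.7 eV at B3LYP-D3(BJ)/def2-SVP and the LUMO of partner A at -1.9 eV at B3LYP-D3(BJ)/def2-SVP. Partner B brings the HOMO of partner B at -6.8 eV at B3LYP-D3(BJ)/def2-SVP and the LUMO of partner B at 0.4 eV at B3LYP-D3(BJ)/def2-SVP. The gap from the HOMO of partner A to the LUMO of partner B at B3LYP-D3(BJ)/def2-SVP, 7.0 eV, is larger than the gap from the HOMO of partner B to the LUMO of partner A at B3LYP-D3(BJ)/def2-SVP, 4.9 eV.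

The step as a whole comes with a reaction energy in free energy (low modes after Grimme, 1 atm) between the separate, relaxed molecules of the two sides at ωB97M-V/def2-TZVP//B3LYP-D3(BJ)/def2-SVP in the gas phase that comes to -19.8 kcal/mol. What does it cost to bring the two molecules into the geometry of the saddle point? The electronic distortion energy of partner A at B3LYP-D3(BJ)/def2-SVP in the gas phase, 14.7 kcal/mol, is larger than that of partner B, 8.5 kcal/mol. Opposite this cost stands an electronic interaction energy of -17.2 kcal/mol between the two distorted partners at the transition state at B3LYP-D3(BJ)/def2-SVP in the gas phase.

How high is the pass itself? The electronic profile has a barrier in electronic energy above the separated molecules at B3LYP-D3(BJ)/def2-SVP in the gas phase that comes to 5.9 kcal/mol. The free-energy profile has a barrier in free energy (low modes after Grimme, 1 atm) above the separated molecules at ωB97M-V/def2-TZVP//B3LYP-D3(BJ)/def2-SVP in the gas phase that comes to 33.0 kcal/mol. The blind forecast of 25.0 kcal/mol for the barrier in free energy (low modes after Grimme, 1 atm) above the separated molecules at ωB97M-V/def2-TZVP//B3LYP-D3(BJ)/def2-SVP in the gas phase lies 8.0 kcal/mol under the calculated value.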